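`CSc1ccc([N:7]=[N+:1]=[N-:8])cc1.FC(F)(F)[C:2]#[N:4]`

A substituted benzene ring sits on N7 and a trifluoromethyl group on C2 in the reaction `CSc1ccc([N:7]=[N+:1]=[N-:8])cc1.FC(F)(F)[C:2]#[N:4]>>CSc1ccc(-[n:7]2[n:1][n:8][n:4][c:2]2C(F)(F)F)cc1`. As drawn, from left to right, this step is a 1,3-dipolar cycloaddition of an organic azide to a cyano group. The azide `CSc1ccc([N:7]=[N+:1]=[N-:8])cc1` is a chain of three nitrogen atoms, N7, N1 and N8, drawn with a formal positive charge on the middle atom N1 and a formal negative charge on the end atom N8. N7, the other end of the chain, carries the benzene ring, and a methylsulfanyl group stands on the ring carbon para to N7. The partner `[N:4]#[C:2]C(F)(F)F` is trifluoroacetonitrile, in which C2 is triply bonded to N4; C2 also carries the trifluoromethyl group, and N4 has no substituent. Two bonds form: N7-C2 joins the aryl-bearing end of the azide to the cyano carbon, and N8-N4 joins the negatively charged end of the azide to the cyano nitrogen. The product `CSc1ccc(-[n:7]2[n:1][n:8][n:4][c:2]2C(F)(F)F)cc1` contains a five-membered ring of four nitrogen atoms and one carbon atom, in the sequence N7, N1, N8, N4, C2. N7 and C2 are neighbours in that ring, so the benzene ring and the trifluoromethyl group stand on adjacent ring atoms. The formal charges of N1 and N8 are absent from the drawn product, and C2-N4, triple in the nitrile, is drawn as a ring bond. Nothing was optimised in a solvent model: the gas-phase geometries are kept, and the energy in such a model is computed on them as they are; the level is B3LYP-D3(BJ)/def2-SVP throughout, and the kind of energy is electronic; every barrier is taken from the separated molecules. For this step the calculation gives a barrier of 15.0 kcal/mol in a conductor-like polarizable continuum model of acetonitrile and of 13.5 kcal/mol in the SMD (solvation model based on density) continuum model of acetonitrile: a change of -1.5 kcal/mol. In the class as counted, 31 steps, the shift of the barrier has -1.6 kcal/mol as its median and -1.9 kcal/mol to -1.2 kcal/mol as the span of eight in ten; this step is one of the counted; it lies within that span. When a further step of the class is taken up, the barrier in the SMD model of acetonitrile is estimated as the one in the conductor-like model of acetonitrile less 1.6 kcal/mol, the margin being 0.4 kcal/mol, the farthest that the span runs from its median; that margin is on the change of model alone. Worked through for this step, 15.0 kcal/mol less 1.6 kcal/mol equals 13.4 kcal/mol; in the SMD model of acetonitrile the calculation finds 13.5 kcal/mol; the gap, 0.1 kcal/mol, lies inside the margin; with nothing taken off the gap would be 1.5 kcal/mol.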